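`CC(=O)[C:1]#[N+:2][S-:3].[CH2:6]=[O:8]`

Start with the bonds to be made, C1-C6 and S3-O8. And what has to be broken? One of the multiple links in C1-N2 and one in C6-O8. Find these atoms in `CC(=O)[C:1]#[N+:2][S-:3].[CH2:6]=[O:8]>>CC(=O)[C:1]1=[N:2][S:3][O:8][CH2:6]1`. The step drawn here, read from left to right, is a 1,3-dipolar cycloaddition of a nitrile sulfide to a carbonyl group. This way round is one of two ways in which these two partners could add; calculation alone does not settle which way such partners take in an experiment. What do you have on the left? Two molecules. One is the nitrile sulfide, a chain of C1, N2 and S3 with a triple bond C1-N2, a formal plus charge on N2 and a formal minus charge on S3. The other is formaldehyde, with its double bond C6-O8. What sits at the reacting atoms? C1 carries an acetyl group, and C6 carries two hydrogens. What do you have on the right? One neutral molecule with a five-membered ring. C1-C6 is a new bond at one end of the dipole, and S3-O8 is a new bond at the other. C6-O8 drops to a single bond. You find C1-N2 drawn double there. The formal charges on N2 and S3 are gone. Everything here is at B3LYP-D3(BJ)/def2-SVP in the gas phase, the geometries and harmonic frequencies too; throughout this class two molecules become one; a reaction energy here is the product side's energy less the reactant side's, taken between the separate, relaxed molecules of the two sides. The electronic reaction energy of this step, -25.1 kcal/mol, becomes -20.8 kcal/mol with zero-point energy: the correction amounts to +4.3 kcal/mol. Zero-point energy is what vibrations hold even at absolute zero; where two molecules join, part of their translation and rotation turns into new vibrations, which add to the product side's zero-point energy. Over all 22,029 computed steps in which two molecules become one, whatever their class, none larger than 28 non-hydrogen atoms, the middle one of the corrections is +4.5 kcal/mol; four in five stay between +3.4 kcal/mol and +5.6 kcal/mol; a step of an unknown class can go by this: add 4.5 kcal/mol to its electronic reaction energy, give or take 1.1 kcal/mol. That margin comes from the classes counted, most of them cycloadditions, and holds less often outside them. Set apart as this class, 63 counted steps show a median correction of +3.7 kcal/mol, with +3.1 kcal/mol to +4.6 kcal/mol for four in five; the step told here stands inside that range. The class's rule gives a further step's reaction energy with zero-point energy as its electronic reaction energy plus 3.7 kcal/mol, give or take 0.9 kcal/mol, that range's farthest reach from its median; neither margin says how accurate a reaction energy is at this level: each measures the spread of the correction. For this step the count of molecules alone leads to -20.6 kcal/mol, the calculation to -20.8 kcal/mol: a gap of 0.2 kcal/mol, inside the count's margin of 1.1 kcal/mol. The class's rule on this step: -25.1 kcal/mol plus 3.7 kcal/mol gives -21.4 kcal/mol, 0.6 kcal/mol from the computed -20.8 kcal/mol, inside the class's margin of 0.9 kcal/mol; here the coarser rule comes nearer. With the geometries unchanged, a better level, ωB97M-V/def2-TZVP, gives this step an electronic reaction energy of -37.3 kcal/mol.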